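The 2-chlorophenyl member: `[CH:9]#[N+:3][S-:5].C[C:4](C)=[CH:7]c1ccccc1Cl>>C[C:4]1(C)[CH:9]=[N:3][S:5][C@@H:7]1c1ccccc1Cl`

The formyl member: `[CH:9]#[N+:3][S-:5].C[C:4](C)=[CH:7]C=O>>C[C:4]1(C)[CH:9]=[N:3][S:5][C@@H:7]1C=O`

As drawn, from left to right, either reaction is a 1,3-dipolar cycloaddition of a nitrile sulfide to an alkene.

Same in both: the nitrile sulfide, a chain of three atoms. C9 carries one hydrogen and a triple bond to N3, N3 is drawn with a plus charge, and S5 is drawn with a minus charge. The alkene has a shared core as well: C4 carries two methyl groups and a double bond to C7, and C7 carries one hydrogen. Two bonds form in each reaction, C9-C4 and S5-C7. No bond breaks outright as drawn; C4-C7 drops to a single bond and C9-N3 drops to a double bond.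

The one change between the members is the remaining group on C7. In the 2-chlorophenyl member it is a benzene ring joined through one ring carbon, with chlorine on the neighbouring ring carbon. In the formyl member it is a carbon bearing one hydrogen and a double-bonded oxygen. Either way the group sits directly on C7, an atom that gains a bond.

Each product is a neutral five-membered ring of three carbons, one nitrogen and one sulfur. C4 keeps its two methyl groups, and C7 keeps the changed group and is drawn as a stereocentre.

Two barriers that lie 1.0 kcal/mol or less apart count as too close to call; the kind of energy and the level stay the same throughout: electronic energy, at B3LYP-D3(BJ)/def2-SVP; a barrier means, for both members, the height above the separated molecules; no structure is optimised anew in the solvent model: the geometries are the gas-phase ones.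

The 2-chlorophenyl member's barrier stands at 5.9 kcal/mol and the formyl member's at 4.2 kcal/mol in the gas phase; the formyl member's is the lower by 1.7 kcal/mol.

The 2-chlorophenyl member comes to a barrier of 8.1 kcal/mol in a conductor-like polarizable continuum model of acetonitrile, the formyl member to one of 6.4 kcal/mol; the formyl member's is the lower by 1.7 kcal/mol.

Between the gas phase and the conductor-like model of acetonitrile the two barriers move by +2.2 kcal/mol (the 2-chlorophenyl member) and +2.2 kcal/mol (the formyl member): taken as the formyl member's barrier less the 2-chlorophenyl member's, the gap is -1.7 kcal/mol before the change and after, the same to the tenth.

With 522 pairs of 364 reactions of this class counted, by size, the median move is 2.9 kcal/mol for a barrier and 0.6 kcal/mol for a gap, and eight gaps of ten move by 1.2 kcal/mol or less; where the gap is called in the gas phase, in 284 pairs, the order holds in the conductor-like model of acetonitrile in 235, turns in 1 and is too close to call in 48; this pair is one of those counted.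

Where a further pair of the class comes in, the gap in the conductor-like model of acetonitrile is usually found within 1.2 kcal/mol of the gap in the gas phase; against a gap's 0.6 kcal/mol, a barrier's own median move is 2.9 kcal/mol: twice as much or more; how true the continuum model is lies outside these numbers.

Here the gap moves by 0.0 kcal/mol, which is within the allowance of 1.2 kcal/mol; and the order stands: the lower barrier is the formyl member's in the gas phase and in the conductor-like model of acetonitrile.

How often such an estimate holds was counted on some computed cases of the class; for further cases it may hold less often.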